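`N#Cc1ccc([C@@:6]23[CH:10]=[CH:8][C@@H:11]([CH:9]=[CH:4]2)[CH2:2][CH2:7]3)cc1`

Read the bonds C6-C7 and C11-C2 in `N#Cc1ccc([C@@:6]23[CH:10]=[CH:8][C@@H:11]([CH:9]=[CH:4]2)[CH2:2][CH2:7]3)cc1>>N#Cc1ccc(-[c:6]2[cH:10][cH:8][cH:11][cH:9][cH:4]2)cc1.[CH2:2]=[CH2:7]`: these two have to be broken, and no bond has to be made between atoms that start apart. The step drawn here, read from left to right, is a retro-Diels-Alder loss of an alkene from a bicyclooctadiene to an arene. The reactant is a six-membered ring, C6, C10, C8, C11, C9 and C4, with double bonds at C10-C8 and C9-C4. A two-carbon bridge of C7 and C2 spans this ring from C6 to C11, which stand opposite each other. C6 has four carbon neighbours: C10, C4, C7 and a carbon of a benzene ring that bears a cyano group at its opposite end. C11 has three carbon neighbours, C8, C9 and C2, and one hydrogen. C2 and C7 are methylene groups. With C6-C7 and C11-C2 cut, C2 and C7 leave as ethylene, `[CH2:2]=[CH2:7]`, and C2-C7 rises to a double bond. The six ring atoms end up as a benzene ring in cyanobiphenyl, `N#Cc1ccc(-[c:6]2[cH:10][cH:8][cH:11][cH:9][cH:4]2)cc1`, joined through C6 to the ring with the cyano group. C10-C8 and C9-C4 are drawn double on the left; on the right they are bonds of the new benzene ring, as are C6-C10, C6-C4, C8-C11 and C11-C9. Nothing was optimised in a solvent model: the gas-phase geometries are kept, and the energy in such a model is computed on them as they are; all barriers rest on electronic energies from B3LYP-D3(BJ)/def2-SVP; the zero of every barrier is the reactant at its lowest located minimum. For this step the calculation gives a barrier of 26.4 kcal/mol in the gas phase and of 25.9 kcal/mol in a conductor-like polarizable continuum model of toluene: a change of -0.5 kcal/mol. Among the steps counted for the class, 158 in all, this change of medium moves the barrier by -0.4 kcal/mol in the median; -0.6 kcal/mol to -0.1 kcal/mol covers eight of ten steps; this step belongs to those counted and lies within that span. Where a further step of this class comes in, take 0.4 kcal/mol off the value in the gas phase, and the result estimates that step's barrier in the conductor-like model of toluene, plus or minus 0.3 kcal/mol, the farthest that the span runs from its median; the margin tells how well the one medium's barrier can stand in for the other's, nothing on the continuum model's accuracy; more than half of the median shift is margin here (0.3 kcal/mol of 0.4 kcal/mol): the direction carries to a further step, the size much less so. This step's barrier by the rule is 26.4 kcal/mol less 0.4 kcal/mol, which is 26.0 kcal/mol; computed in the conductor-like model of toluene, the barrier is 25.9 kcal/mol; the gap, 0.1 kcal/mol, lies inside the margin; the barrier in the gas phase, left as it is, lies 0.5 kcal/mol from the value computed in the conductor-like model of toluene. This step's gas-phase barrier is better taken from ωB97M-V/def2-TZVP, which on the same geometries gives 34.0 kcal/mol.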